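`[CH:5]#[N+:6][S-:3].CC/[CH:4]=[CH:9]/C=O>>CC[C@@H:4]1[CH:5]=[N:6][S:3][C@H:9]1C=O`

`C[C:5]#[N+:6][S-:3].CC/[CH:4]=[CH:9]/C=O>>CC[C@H:4]1[C:5](C)=[N:6][S:3][C@@H:9]1C=O`

The pair shown is made of two reactions of a single class: each time, from left to right as drawn, a 1,3-dipolar cycloaddition of a nitrile sulfide to an alkene.

In both the hydrogen member and the methyl member, the left-hand side holds the same alkene, an unsaturated aldehyde whose double bond joins C4, which bears an ethyl group, to C9, which bears the formyl group. Its partner on that side is a nitrile sulfide, an open chain of C5, N6 and S3 with a triple bond between C5 and N6, a formal positive charge on N6 and a formal negative charge on S3. The right-hand side of each reaction is a single uncharged molecule, built on a five-membered ring of C4, C5, N6, S3 and C9. Two new bonds stand there, C5-C4 and S3-C9. The C5-N6 bond is a double bond on the right-hand side, and C4-C9 drops to a single bond. No pair of atoms bonded on the left-hand side stands unbonded on the right-hand side. The one changed group sits on C5, on both sides of each reaction: a hydrogen atom in the hydrogen member, a methyl group in the methyl member. C5 is itself an atom whose bonds change, as it belongs to both C5-C4 and C5-N6.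

Reaction energies are ranked with their signs, the more negative being the lower, and not ranked at 1.0 kcal/mol or less apart; right-hand side less left-hand side, taken between the separate, relaxed molecules of the two sides: that is either member's reaction energy; at neither level is a structure relaxed again: reactants and products stand as optimised at B3LYP-D3(BJ)/def2-SVP; the reaction energies compared are electronic ones, for the gas phase.

Taken at B3LYP-D3(BJ)/def2-SVP, the reaction energy is -42.5 kcal/mol in the hydrogen member's case and -39.9 kcal/mol in the methyl member's: a difference of 2.6 kcal/mol, and the hydrogen member lies lower.

At ωB97M-V/def2-TZVP the hydrogen member shows a reaction energy of -49.6 kcal/mol, the methyl member one of -47.1 kcal/mol: the hydrogen member is lower in reaction energy by 2.5 kcal/mol.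

Subtracting the hydrogen member's reaction energy from the methyl member's gives the energy of a formal exchange: the methyl member's reaction forwards, the hydrogen member's backwards.

On going from B3LYP-D3(BJ)/def2-SVP to ωB97M-V/def2-TZVP the reaction energy of the hydrogen member shifts by -7.1 kcal/mol, the one of the methyl member by -7.2 kcal/mol; that takes the difference from +2.6 kcal/mol to +2.5 kcal/mol: a change of 0.1 kcal/mol.

For this class the count runs over 1,143 pairs, which draw on 638 reactions: the median shift of a reaction energy is 7.4 kcal/mol in size, the median change of a difference 0.5 kcal/mol; eight in ten differences change by 1.1 kcal/mol or less; a lower member can be named at B3LYP-D3(BJ)/def2-SVP in 887 pairs: at ωB97M-V/def2-TZVP the same member is lower in 804, the other in none, and the call is too close in 83; this pair is one of the pairs counted for the class.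

For a pair of the class that was not counted, take the difference at ωB97M-V/def2-TZVP to be its value at B3LYP-D3(BJ)/def2-SVP: within 1.1 kcal/mol of that value eight times out of ten; the lower member stays the lower in 804 of 887 pairs that can be ranked; a difference changes by 0.5 kcal/mol in the median, a reaction energy on its own shifts by 7.4 kcal/mol: at least twice as much; the accuracy of either level is not what these counts test.

The rule, applied to this pair, misses by 0.1 kcal/mol, within the 1.1 kcal/mol allowed; and the hydrogen member keeps the lower reaction energy from B3LYP-D3(BJ)/def2-SVP to ωB97M-V/def2-TZVP.

How often such an estimate holds was counted on some computed cases of the class; for further cases it may hold less often.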